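To see which bonds have to be made and which broken, start from the drawing: `c1cc([C:8]#[N+:6][N-:1][CH:7]=[CH2:9])ccn1>>c1cc([C:8]2=[N:6][N:1]=[CH:7][CH2:9]2)ccn1`. As drawn, from left to right, this step is a 1,5-electrocyclisation of an N-vinyl nitrile imine. C8-C9 is the new bond, and the drawing shows none lost outright. C8-N6, a triple bond on the left, is a double bond on the right. C7-C9 drops to a single bond, and N1-C7 rises to a double bond. The reactant is an open chain. A pyridine ring carries C8 at the ring carbon opposite its nitrogen, and C8 has no hydrogen. N6 bears a formal positive charge and N1 next to it a formal negative charge. N1 holds a vinyl group made of C7, with one hydrogen, and C9, a methylene end with two hydrogens. The product is a neutral five-membered ring of C8, N6, N1, C7 and C9, with its two nitrogens adjacent. In that ring C9 is the one saturated carbon, a methylene group between C8 and C7, and the pyridine ring is the substituent on C8. Each reaction energy is taken between the reactant and the product, each at its lowest located minimum; both levels are run on one set of geometries, from B3LYP-D3(BJ)/def2-SVP; all energies are electronic energies in the gas phase. This step's reaction energy reads -35.6 kcal/mol at B3LYP/def2-SVP and -37.6 kcal/mol at B3LYP-D3(BJ)/def2-SVP, a shift of -2.0 kcal/mol. Among the 133 steps counted for this class, the shift has a median of -1.5 kcal/mol, eight of ten from -2.1 kcal/mol to -0.7 kcal/mol; among those counted, this step lies inside that span. For a further step in this class, take 1.5 kcal/mol off the value at B3LYP/def2-SVP, and the result estimates its reaction energy at B3LYP-D3(BJ)/def2-SVP, usually to within 0.8 kcal/mol, as far as that span reaches from the median; the margin tells how well the one level can stand in for the other in this class, not how accurate either is. On this step: -35.6 kcal/mol less 1.5 kcal/mol gives -37.1 kcal/mol; the calculation at B3LYP-D3(BJ)/def2-SVP has -37.6 kcal/mol, a gap of 0.5 kcal/mol, inside the margin.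

How often such an estimate holds was counted on some computed cases of the class; for further cases it may hold less often.

With the geometries unchanged, a better level, ωB97M-V/def2-TZVP, gives this step a reaction energy of -50.1 kcal/mol.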